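`CC(C)/[CH:1]=[CH:7]/[CH2:9][B:4]1OCCO1`

Bonds to account for: B4-C1 has to be made and B4-C9 has to be broken, and the drawing to read them from is `CC(C)/[CH:1]=[CH:7]/[CH2:9][B:4]1OCCO1>>CC(C)[C@@H:1]([CH:7]=[CH2:9])[B:4]1OCCO1`. The step drawn here, read from left to right, is a 1,3-borotropic shift of an allylboron compound. On the left stands an open-chain alkene with a boron-bearing ring at one end of its allyl unit. C1 is a vinylic carbon carrying one hydrogen and an isopropyl group. It is double-bonded to C7, which carries one hydrogen, and the double bond is drawn trans. C7 is singly bonded to C9, a methylene carbon, and C9 holds B4. The ring is five-membered: two oxygens, two methylene carbons and the boron between the oxygens. On the right stands an isomer with a terminal vinyl group. B4 passes from C9 to C1. C7-C1 drops to a single bond and C9-C7 rises to a double bond, leaving C9 as a methylene end bonded to no other heavy atom. C1 now bears four different groups: hydrogen, isopropyl, boron and the vinyl group made of C7 and C9. That makes C1 a stereocentre in the product, drawn in one configuration. All energies are electronic energies in the gas phase; by reaction energy is meant the difference between the reactant and the product, each at its lowest located minimum; both levels are run on one set of geometries, from B3LYP-D3(BJ)/def2-SVP. At B3LYP/def2-SVP this step's reaction energy is 4.6 kcal/mol; at B3LYP-D3(BJ)/def2-SVP it is 2.2 kcal/mol: a shift of -2.4 kcal/mol. In this class, with 211 steps counted, the median shift is -1.9 kcal/mol and eight of ten fall between -2.9 kcal/mol and -0.8 kcal/mol; among those counted, this step lies inside that span. With a further step of this class in hand, take 1.9 kcal/mol off its reaction energy at B3LYP/def2-SVP to estimate the one at B3LYP-D3(BJ)/def2-SVP, allowing 1.1 kcal/mol, as far as that span reaches from the median; the margin is on the shift between the two levels alone, not on how accurate either level is. This step by the rule: 4.6 kcal/mol less 1.9 kcal/mol comes to 2.7 kcal/mol, against 2.2 kcal/mol at B3LYP-D3(BJ)/def2-SVP, 0.5 kcal/mol away, inside the margin.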